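Let us put the step on the board: `c1n(-c2ccc(cc2)-c2nn[c:5](c(c2)N)[O-:7])cnc1.[CH3:8][Br:6]>>[c:5]1([O:7][CH3:8])c(N)cc(nn1)-c1ccc(cc1)-n1cncc1.[Br-:6]`. The forecaster pictured O7 attacking C8 from the side opposite the bromine. As drawn, the step is a halide displacement at carbon by an aryloxide. Let us read the drawing with care. The substrate carries its formal negative charge on O7, and O7 sits on C5 of a six-membered ring with two adjacent ring nitrogens. An amino group stands on the ring carbon next to C5. In the drawing, O7-C8 forms and C8-Br6 breaks, and bromide stands on the right as an anion.

Let us stay for a while with the reasoning from the structures alone. The forecaster expected the anion and the polar bromomethane to attract each other strongly. It expected the saddle point to lie slightly above the separated partners in electronic energy. The forecaster argued that O7 would be no hard, localized oxygen, since its charge should spread into the diazine ring. The forecaster thought the ring nitrogens would withdraw density and weaken the nucleophile. The forecaster assumed that the amino group would hold O7 through a weak contact, and it expected that contact to raise the barrier slightly. The forecaster reasoned that a large, polarizable anion would need less ion-dipole attraction than a small one. The forecaster judged that the free energy should then carry an entropy penalty, because two molecules would become one ordered unit at standard pressure. The forecaster concluded with one figure for the free energy barrier; that figure would rest on these arguments. The forecaster expected C8-Br6 to be stretched at the transition state, and it expected O7-C8 to remain long there.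

What do we want to know now? What is the barrier, and how long are the two changing bonds at the saddle point?

Behind both energies and geometries stands OrbMol v2, a neural network potential. For the numbers that come, the zero is the separate molecules, in gas-phase free energy (low modes after Grimme, 298 K, 1 atm), unless said otherwise. On the height of the step, we arrive at a 15.5 kcal/mol barrier. The blind guess of 12.0 kcal/mol for the barrier came out 3.5 kcal/mol too low. The overall balance of the step is a -2.5 kcal/mol reaction energy between the isolated, relaxed molecules of the two sides. The path was traced from a single initial conformer.

Now we turn to the geometry, and a word on our terms comes in here: GFN2-xTB supplied both the charges and the Wiberg bond orders. The geometry around C8 shows an angle O7-C8-Br6 of 175° at the saddle point. For the three bonds in question we have an O7-C8 bond order of 0.33 in the transition structure, a C8-Br6 bond order of 0.56 and a C5-O7 bond order of 1.35.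

Take O7-C8: we read O7-C8 at 1.42 Å at the path's product end and O7-C8 at 2.00 Å at the transition state. The guess of 2.03 Å for O7-C8 came out 0.03 Å too long. On the bromine side, we set C8-Br6 at 1.97 Å at the start of the path beside C8-Br6 measuring 2.41 Å at the saddle. The forecast of 2.31 Å for C8-Br6 came out 0.10 Å too short. The potential was fitted to ωB97M-V with def2-TZVPD.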